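The forecaster thought first of what the reactant would give up. We have `N[c:1]1[nH][c:2](=O)[cH:4]c[c:7]1O` on the board, a six-membered ring with an amino group on C1, a hydroxy group on C7 and a carbonyl at C2, and next to it the product `N[C@@:1]1([C:7]2(O)C=[CH:4]2)N[C:2]1=O`. Let us read the drawings before we go on. C2-C4 breaks. C2-C1 forms, and with the ring nitrogen that closes a three-membered ring holding the carbonyl. C7-C4 forms, and with the carbon between them that closes a second three-membered ring, which carries the hydroxy group and a double bond. The reacting atoms C1, C2, C4 and C7 make up a ring of four atoms at the transition state.

The forecaster reasoned that the amino and hydroxy groups stabilise the reactant by donation into the ring, and that this donation would largely vanish once they stand on saturated carbons. It reasoned that the amide conjugation of the carbonyl would suffer as well in the small ring. The forecaster concluded that the product should lie very high above the reactant, and that the transition state should therefore look like the product. For the two new bonds it expected both still to be stretched at the transition state. The forecaster argued, mistakenly, that C1 and C2 would have less distance to cover, since they were already linked through the nitrogen (in fact C7 and C4 are likewise linked through a single ring atom), and so it expected C2-C1 to be the shorter of the two. For the barrier it expected a value near the top of what thermal rearrangements show, since so much would be sacrificed in one motion with nothing to compensate.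

Now we turn to the optimised saddle point, and we begin with geometry. The bond that closes the ring with the carbonyl comes out with C2-C1 measuring 1.48 Å at the transition state, and the product minimum has C2-C1 measuring 1.49 Å at the product end of the path. On that distance, the blind forecast of 1.80 Å for C2-C1 at the transition state is 0.32 Å longer than the calculated value. We move across the four-atom ring to the other new bond, where the structure shows C7-C4 measuring 2.04 Å. The forecast of 1.95 Å for C7-C4 is 0.09 Å shorter than the calculated value and counts as a hit. The old bond is next: we find C2-C4 measuring 1.46 Å at the reactant end of the path, and at the saddle point C2-C4 measuring 2.73 Å at the transition state.

How far has each bond come in electronic terms? One word on definitions: by bond order is meant the Wiberg bond order in the IAO basis, by charge the IAO charge, at B3LYP-D3(BJ)/def2-SVP. With that settled, C2-C1 stands at 100% of its change in bond order at the transition state, and C2-C4 stands at 95% of its change in bond order. For the remaining bond, C7-C4 stands at 45% of its change in bond order. As for the sequence, at the transition state, C2-C1 is further along than C7-C4, and at the transition state, C2-C4 is further along than C7-C4. Over the set, on average the three forming and breaking bonds stand at 80% of their change in bond order at the transition state. Where on the path does that place the saddle point? The blind forecast that the transition state would be late holds: the transition state is late.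

That leaves the energies, and we fix our convention: what follows is electronic energy at ωB97M-V/def2-TZVP on geometries from B3LYP-D3(BJ)/def2-SVP in the gas phase wherever nothing else is named, with each barrier counted from the minimum at the reactant end of the path. The product end comes with a reaction energy in electronic energy between the minima at the two ends of the path at ωB97M-V/def2-TZVP//B3LYP-D3(BJ)/def2-SVP in the gas phase that comes to 93.8 kcal/mol. For the climb itself the calculation gives a barrier in electronic energy above the minimum at the reactant end of the path at ωB97M-V/def2-TZVP//B3LYP-D3(BJ)/def2-SVP in the gas phase that comes to 127.7 kcal/mol. Set against this height, the blind forecast of 85.0 kcal/mol for the barrier in electronic energy above the minimum at the reactant end of the path at ωB97M-V/def2-TZVP//B3LYP-D3(BJ)/def2-SVP in the gas phase lies 42.7 kcal/mol under the calculated value.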